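`O=[C:4]=[CH:6]/[CH:8]=[C:2](/c1ccccc1F)[CH:3]=[CH2:9]`

Notes to self: one saddle point, several levels. Start with the reacting atoms. C4 carries the oxygen and has a double bond to C6, C9 is a methylene end, and C2, between C8 and C3, carries the ortho-fluorophenyl group. C6, C8 and C3 each have one hydrogen.

The step as drawn: `O=[C:4]=[CH:6]/[CH:8]=[C:2](/c1ccccc1F)[CH:3]=[CH2:9]>>O=[C:4]1[CH2:9][CH:3]=[C:2](c2ccccc2F)[CH:8]=[CH:6]1`

C4 and C9 are the two ends of the chain, so joining them closes a ring, and the product as drawn has a six-membered ring. C4-C9 forms. C4-C6, C8-C2 and C3-C9 each drop to a single bond, while C6-C8 and C2-C3 each rise to a double bond. As drawn, from left to right, this step is a six-electron ring closure of a dienylketene to a cyclohexa-2,4-dienone.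

The saddle point and the minima on both sides were optimised at B3LYP-D3(BJ)/def2-SVP, and every other level here is a single point on those geometries. What is open: how high is the barrier at the geometry's own level, what do the other levels give, and how big is each shift? Barriers are counted from the minimum at the reactant end of the path; unless something else is named they are given in electronic energy, in the gas phase, at B3LYP-D3(BJ)/def2-SVP. The geometry's own level gives a 6.5 kcal/mol barrier in electronic energy above the minimum at the reactant end of the path at B3LYP-D3(BJ)/def2-SVP in the gas phase. Beside it stands a reaction energy in electronic energy between the minima at the two ends of the path at B3LYP-D3(BJ)/def2-SVP in the gas phase that comes to -28.7 kcal/mol.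

First, on the same basis set, the calculation has a 7.0 kcal/mol barrier in electronic energy above the minimum at the reactant end of the path at B3LYP/def2-SVP//B3LYP-D3(BJ)/def2-SVP in the gas phase. Next to that comes a reaction energy in electronic energy between the minima at the two ends of the path at B3LYP/def2-SVP//B3LYP-D3(BJ)/def2-SVP in the gas phase that comes to -28.8 kcal/mol. In electronic energy in the gas phase, the change from B3LYP-D3(BJ)/def2-SVP to B3LYP/def2-SVP//B3LYP-D3(BJ)/def2-SVP moves the barrier, counted from the minimum at the reactant end of the path, by 0.5 kcal/mol, which counts as about the same.

Now a change of basis set alone brings a 6.1 kcal/mol barrier in electronic energy above the minimum at the reactant end of the path at B3LYP-D3(BJ)/6-31G(d)//B3LYP-D3(BJ)/def2-SVP in the gas phase. The other number is a reaction energy in electronic energy between the minima at the two ends of the path at B3LYP-D3(BJ)/6-31G(d)//B3LYP-D3(BJ)/def2-SVP in the gas phase that comes to -29.9 kcal/mol. In electronic energy in the gas phase, the change from B3LYP-D3(BJ)/def2-SVP to B3LYP-D3(BJ)/6-31G(d)//B3LYP-D3(BJ)/def2-SVP moves the barrier, counted from the minimum at the reactant end of the path, by 0.4 kcal/mol, which counts as about the same.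

Another functional on the original basis set brings a 9.4 kcal/mol barrier in electronic energy above the minimum at the reactant end of the path at ωB97X-D/def2-SVP//B3LYP-D3(BJ)/def2-SVP in the gas phase. With it goes a reaction energy in electronic energy between the minima at the two ends of the path at ωB97X-D/def2-SVP//B3LYP-D3(BJ)/def2-SVP in the gas phase that comes to -32.1 kcal/mol. In electronic energy in the gas phase, the change from B3LYP-D3(BJ)/def2-SVP to ωB97X-D/def2-SVP//B3LYP-D3(BJ)/def2-SVP raises the barrier, counted from the minimum at the reactant end of the path, by 2.8 kcal/mol.

That functional again, with another basis set, gives a 10.1 kcal/mol barrier in electronic energy above the minimum at the reactant end of the path at ωB97X-D/6-311+G(d,p)//B3LYP-D3(BJ)/def2-SVP in the gas phase. Alongside comes a reaction energy in electronic energy between the minima at the two ends of the path at ωB97X-D/6-311+G(d,p)//B3LYP-D3(BJ)/def2-SVP in the gas phase that comes to -30.7 kcal/mol. In electronic energy in the gas phase, the change from B3LYP-D3(BJ)/def2-SVP to ωB97X-D/6-311+G(d,p)//B3LYP-D3(BJ)/def2-SVP raises the barrier, counted from the minimum at the reactant end of the path, by 3.6 kcal/mol.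

Last, with functional and basis set both changed, the step has a 10.2 kcal/mol barrier in electronic energy above the minimum at the reactant end of the path at ωB97M-V/def2-TZVP//B3LYP-D3(BJ)/def2-SVP in the gas phase. Then there is a reaction energy in electronic energy between the minima at the two ends of the path at ωB97M-V/def2-TZVP//B3LYP-D3(BJ)/def2-SVP in the gas phase that comes to -29.8 kcal/mol. In electronic energy in the gas phase, the change from B3LYP-D3(BJ)/def2-SVP to ωB97M-V/def2-TZVP//B3LYP-D3(BJ)/def2-SVP raises the barrier, counted from the minimum at the reactant end of the path, by 3.7 kcal/mol.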